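Bonds to make and break in `C[Si](C)(C)C[C:1](=[CH2:2])[CH-:5][N+:6]#[C:4]C>>C[Si](C)(C)C[C:1]1=[CH:5][N:6]=[C:4](C)[CH2:2]1`: C4-C2 forms, and no bond is drawn as breaking. The rest is reorganisation of bonds already there. C5-C1 rises to a double bond, C1-C2 drops to a single bond, and C4-N6 goes from triple to double. C1 carries the trimethylsilylmethyl group, C4 carries a methyl group, and C2 is the methylene end. The formal charges stand on C5, minus, and N6, plus; the product has none. The product `CC1=NC=C(C[Si](C)(C)C)C1` holds a five-membered ring of four carbons and one nitrogen.

The step drawn here, read from left to right, is a 1,5-electrocyclisation of a C-vinyl nitrile ylide.

Open points for these notes: how high is the climb to the saddle point, where does the count start, and how far does the number move with the level of theory and with a solvent model?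

Before any number, the convention: what follows is electronic energy at ωB97M-V/def2-TZVP on geometries from B3LYP-D3(BJ)/def2-SVP in the gas phase wherever nothing else is named, with each barrier counted from the reactant at its lowest located minimum. The climb to the saddle point comes to a barrier of 11.1 kcal/mol in electronic energy above the reactant at its lowest located minimum at ωB97M-V/def2-TZVP//B3LYP-D3(BJ)/def2-SVP in the gas phase.

Where does the count start? One molecule reacts here, so no pair of partners enters the question. The path itself offers a second starting point. From there the step has a barrier of 9.1 kcal/mol in electronic energy above the minimum at the reactant end of the path at ωB97M-V/def2-TZVP//B3LYP-D3(BJ)/def2-SVP in the gas phase.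

Next, the level of theory, on unchanged geometries. Keeping the structures of the saddle point and of the minima on both sides as B3LYP-D3(BJ)/def2-SVP gave them, the barrier in electronic energy above the reactant at its lowest located minimum in the gas phase is 14.1 kcal/mol at B3LYP-D3(BJ)/def2-SVP, 13.5 kcal/mol at M06-2X/6-311+G(d,p), 13.3 kcal/mol at PBE0-D3(BJ)/def2-SVP and 11.1 kcal/mol at ωB97M-V/def2-TZVP. Two of them also get a shift against the geometry's own level. For one, set against B3LYP-D3(BJ)/def2-SVP, M06-2X/6-311+G(d,p)//B3LYP-D3(BJ)/def2-SVP moves the barrier, counted from the reactant at its lowest located minimum, by 0.6 kcal/mol, which counts as about the same, both in electronic energy in the gas phase. For the other, set against B3LYP-D3(BJ)/def2-SVP, PBE0-D3(BJ)/def2-SVP//B3LYP-D3(BJ)/def2-SVP moves the barrier, counted from the reactant at its lowest located minimum, by 0.8 kcal/mol, which counts as about the same, both in electronic energy in the gas phase.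

Solvent comes last, with two solvents and two continuum models each. Starting with one solvent, going from the gas phase to a conductor-like polarizable continuum model of acetonitrile at B3LYP-D3(BJ)/def2-SVP, in electronic energy, moves the barrier, counted from the reactant at its lowest located minimum, by 0.7 kcal/mol, which counts as about the same. With its other model, going from the gas phase to the SMD (solvation model based on density) continuum model of acetonitrile at B3LYP-D3(BJ)/def2-SVP, in electronic energy, moves the barrier, counted from the reactant at its lowest located minimum, by 0.8 kcal/mol, which counts as about the same. Turning to the other solvent, going from the gas phase to a conductor-like polarizable continuum model of toluene at B3LYP-D3(BJ)/def2-SVP, in electronic energy, moves the barrier, counted from the reactant at its lowest located minimum, by 0.4 kcal/mol, which counts as about the same. With its other model, going from the gas phase to the SMD (solvation model based on density) continuum model of toluene at B3LYP-D3(BJ)/def2-SVP, in electronic energy, moves the barrier, counted from the reactant at its lowest located minimum, by 0.1 kcal/mol, which counts as about the same.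

Last comes where the step leads. The step has a -42.1 kcal/mol reaction energy in electronic energy between the minima at the two ends of the path at B3LYP-D3(BJ)/def2-SVP in the gas phase. It also has a -50.5 kcal/mol reaction energy in electronic energy between the minima at the two ends of the path at ωB97M-V/def2-TZVP//B3LYP-D3(BJ)/def2-SVP in the gas phase.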